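Let us start with what we can read off the board, where we have `C[CH:6]=[N+:1]=[N-:9].C[C:3](C1CC1)=[S:5]>>C[C@H:6]1[N:1]=[N:9][C@@:3](C)(C2CC2)[S:5]1`. C6 carries a methyl group and one hydrogen, and it is doubly bonded to N1, which bears the formal positive charge, while the terminal nitrogen N9 bears the formal negative charge. On the other partner, C3 carries a methyl group and a cyclopropyl ring, and it is doubly bonded to S5. As drawn, from left to right, this step is a 1,3-dipolar cycloaddition of a diazo compound to a thiocarbonyl group.

Two new bonds form: C6-S5 and N9-C3. C6-N1 drops to a single bond, and S5-C3 drops to a single bond. The drawn product holds a five-membered ring of C6, N1, N9, C3 and S5, with S5 bonded to both carbons and a double bond between the two nitrogens. C6 keeps its methyl group and its hydrogen there, C3 keeps its methyl group and its cyclopropyl ring, and the formal charges on N1 and N9 are gone.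

Two conventions go on the board now. The level is B3LYP-D3(BJ)/def2-SVP in the gas phase and the energies are given in electronic energy, unless something else is named; a barrier is counted from the complex of the two partners. By bond order is meant the Wiberg bond order in the IAO basis, by charge the IAO charge.

Where on the path does the transition state lie? The transition state comes at 42% of the stretch of the path in which the bonds change. Looking at C6-S5 and N9-C3, we see that at 42% of the stretch of the path in which the bonds change the electronic energy at B3LYP-D3(BJ)/def2-SVP in the gas phase is 7.2 kcal/mol above the complex of the two partners, with C6-S5 at 2.50 Å (bond order 0.31), N9-C3 at 2.22 Å (0.31). For the climb we have a 7.2 kcal/mol barrier in electronic energy above the complex of the two partners at B3LYP-D3(BJ)/def2-SVP in the gas phase. Beside it stands an 8.5 kcal/mol barrier in electronic energy above the complex of the two partners at ωB97M-V/def2-TZVP//B3LYP-D3(BJ)/def2-SVP in the gas phase.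

How far have the two forming bonds come at the transition state? The two forming bonds have made 31% of their change in bond order at the transition state, on average: by that measure (under 40% early, over 60% late) it is early; where it lies on the way, in per cent of the stretch, is another measure. Which of the two new bonds has come further there? At the transition state, C6-S5 and N9-C3 are about equally far along. Do C6-S5 and N9-C3 change one after the other, or in the same stretch of the path? Along the path C6-S5 and N9-C3 change together. The path runs in one stage. And where does each of them reach its midpoint? C6-S5 is half changed at 55% of the stretch of the path in which the bonds change, and N9-C3 is half changed at 57% of that stretch.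

Moving on, we look again at C6-S5 and N9-C3 and see that at 97% of the stretch of the path in which the bonds change the electronic energy at B3LYP-D3(BJ)/def2-SVP in the gas phase is 18.3 kcal/mol below the complex of the two partners, with C6-S5 at 1.97 Å (bond order 0.89), N9-C3 at 1.58 Å (0.90). The point at 97% of that stretch is not the path's end: its energy stands 4.6 kcal/mol above the minimum at the product end of the path. The calculation gives a reaction energy in electronic energy between the minima at the two ends of the path at B3LYP-D3(BJ)/def2-SVP in the gas phase that comes to -22.9 kcal/mol. For steps of this kind the more reliable ωB97M-V/def2-TZVP puts the reaction energy about 8 kcal/mol lower than B3LYP-D3(BJ)/def2-SVP does, which would make it about -31 kcal/mol for this step.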